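Here is the molecule, drawn alike at both ends of the step: `C1=Cc2c(ccc(c2OC)[C@@H:4]([CH:6]2[CH2:1][CH2:2][CH2:7][CH2:5][CH2:3]2)n2c3c(nc2)c(ccc3)Cl)OC1(C)C`. Start at the oxygen-containing ring with its pair of methyl groups, and follow it onto the benzene ring fused to it. Walk round that benzene ring to the methoxy group, then step to the neighbouring aromatic carbon, which carries C4. C4 holds a hydrogen and the nitrogen of a benzimidazole with a chlorine on its benzene half, and its remaining bond goes to C6. C6 belongs to a cyclohexane ring, and that ring, C6-C3-C5-C7-C2-C1, is the moving part. What happens here is a cyclohexane ring passing out of its chair. The chair is the one in which C4 on C6 is equatorial. Energies and structures stem from a neural network potential named OrbMol v2.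

Before any number came back, the forecaster reasoned from the parent ring. Leaving the chair, it judged, meant pushing an end of the ring through a half-chair-like geometry, with most of the ring atoms nearly coplanar and the bonds among C3, C5, C7, C2 and C1 forced towards eclipsing, and it took that cost as the main share of the barrier. It saw C4 as a very bulky substituent, comfortably equatorial at the start but locked in a tight rotamer, with its hydrogen probably turned towards the ring. The forecaster supposed that the ring could twist to keep C4 pseudo-equatorial or isoclinal, which avoided any real axial penalty. Flattening at C6 was thought to press the large groups on C4 against the ring methylenes and add a little to the barrier. The twist-boat, it reasoned, could relax gauche strain around the C6-C4 bond and hold contact with the aromatic faces, roughly cancelling that penalty at the end point. Its forecast was therefore a barrier slightly above the parent ring's and an end point almost unchanged.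

Now the calculation. The potential imitates ωB97M-V in def2-TZVPD. From the chair the ring goes over to a twist-boat. The measure is gas-phase electronic energy, from the first minimum. The path crosses a saddle point 11.1 kcal/mol above the start. The barrier belongs to one starting conformer. On the barrier the forecaster gave 11.0 kcal/mol, which is 0.1 kcal/mol too low. Counted from the start, the final form is 5.6 kcal/mol higher. The guess of 5.6 kcal/mol for end minus start met the computed value. The twist-boat sits behind a return barrier of 5.5 kcal/mol. The total pucker of the ring moves from 0.57 Å through 0.59 Å at the top to 0.80 Å. The step ends short of the opposite chair, which was not computed.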